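How does `CC(=O)OC[CH2:4][C:5](=O)[N:1]=[N+:6]=[N-:3]` turn into `CC(=O)OCCN=C=O` and `N#N`, and in what order do the bonds change?

Let's take it slowly and start with the drawing. C5 is a carbonyl carbon, and three things sit on it: its oxygen, the methylene carbon C4, and N1, the nitrogen through which the azide group is attached. The chain of that azide group runs on from N1 to N6 and ends at N3. Next to the reacting centre, C4 carries a second methylene group, and that one holds the oxygen of the acetate ester. The ester stays as drawn from one side of the reaction to the other.

Now set the two ends side by side, with the labels in place: `CC(=O)OC[CH2:4][C:5](=O)[N:1]=[N+:6]=[N-:3]>>CC(=O)OC[CH2:4][N:1]=[C:5]=O.[N:6]#[N:3]`. In the product C4 is bound to N1, and N1 is bound to C5, whose remaining oxygen gives the isocyanate group. N6 and N3 have left as one molecule of dinitrogen, joined by a triple bond. Read bond by bond, C4-N1 forms, C4-C5 breaks, N1-N6 breaks, and C5-N1 rises to a double bond. So the carbon chain moves from C5 to N1 while the nitrogen molecule departs from N1.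

That leaves three questions for you to keep in mind. Where along the path does the transition state lie? How high is it? And do the bonds change together or one after the other?

We need two conventions for the walk along the path. What follows is electronic energy at B3LYP-D3(BJ)/def2-SVP in the gas phase wherever nothing else is named, with each barrier counted from the minimum at the reactant end of the path. The bond orders are of Wiberg's kind, in the IAO basis.

Begin with the location of the saddle point. The transition state lies at 25% of the stretch of the path in which the bonds change, and judged by how far the bond changes have come, the transition state is early. Look there at the three bonds around N1 and C4: 25% into the stretch of the path in which the bonds change, the electronic energy at B3LYP-D3(BJ)/def2-SVP in the gas phase stands at 36.1 kcal/mol above the minimum at the reactant end of the path; C4-N1 is 2.17 Å long (bond order 0.17), C4-C5 is 1.60 Å long (0.77), N1-N6 is 1.82 Å long (0.46).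

Now for the height of this point, which is your second question. The calculation assigns the step a barrier in electronic energy above the minimum at the reactant end of the path at B3LYP-D3(BJ)/def2-SVP in the gas phase that comes to 36.1 kcal/mol. Right beside it stands a barrier in electronic energy above the minimum at the reactant end of the path at ωB97M-V/def2-TZVP//B3LYP-D3(BJ)/def2-SVP in the gas phase that comes to 28.1 kcal/mol.

Your third question comes next, and it has two parts. Does the path stop at an intermediate on its way? The path runs in one stage. And how do the bonds at N1 and C4 stand in sequence? Along the path C4-N1 lags behind N1-N6, and along the path N1-N6 changes before C4-C5.

Then turn to the product end of the stretch, and read the same three bonds there: 97% into the stretch of the path in which the bonds change, the electronic energy at B3LYP-D3(BJ)/def2-SVP in the gas phase stands at 24.9 kcal/mol below the minimum at the reactant end of the path; C4-N1 is 1.51 Å long (bond order 0.89), C4-C5 is 2.09 Å long (0.06), N1-N6 is 2.71 Å long (0.01).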